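Here is the step I am looking at, `COc1ccccc1[C:7]1=[CH:4][CH:9]=[CH:6][C@H:3]1[SiH3:5]>>COc1ccccc1[C:7]1=[CH:3][C@H:6]([SiH3:5])[CH:9]=[CH:4]1`: which bonds change, and how far along its path does the saddle point lie?

Start with the bonds that have to be made and broken: Si5-C6 forms and Si5-C3 breaks. As drawn, from left to right, this step is a [1,5]-sigmatropic shift of a silyl group around a cyclopentadiene ring.

Now read the two structures atom by atom, with the labels in hand. Take the left-hand molecule first. It has a five-membered carbon ring, and going round it you meet C3, C7, C4, C9 and C6, and then C3 again. C7 is doubly bonded to C4, and C9 is doubly bonded to C6. C4 and C9 are joined by a single bond, and so are C3 and C7. C3 is the one ring carbon without a double bond: it bears Si5 and one hydrogen, and Si5 itself bears three hydrogens. C6, the other partner of the new bond, is a ring neighbour of C3 and bears one hydrogen; C4 and C9 each bear one hydrogen as well. C7 bears no hydrogen. Its substituent is an aryl group, a benzene ring with a methoxy group on the carbon next to the point of attachment. C7 is bonded directly to C3, so this aryl group stands one atom away from the carbon that gives up silicon.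

Now the right-hand molecule. The ring still has five members, and Si5 with its three hydrogens now stands on C6, which keeps its one hydrogen. C3 keeps its hydrogen too and has no silicon left on it. The double bonds have changed places. C3-C7 rises to a double bond. C9-C4 rises to a double bond. C6-C9 drops to a single bond. C4-C7 drops to a single bond. The aryl group stays on C7 on both sides, and C3 stands between C7 and the new silicon-bearing carbon C6. Each side has one stereocentre as drawn: C3 on the left, C6 on the right. Both sides hold the same atoms, so the two molecules are isomers.

At B3LYP-D3(BJ)/def2-SVP in the gas phase: electronic energies, counted from the minimum at the reactant end of the path; a bond's progress is the share made of its change in Wiberg bond order between the path's two ends. 14.6 kcal/mol up to the saddle point, +2.4 kcal/mol from end to end of the path. The saddle point in numbers: Si5-C6 2.15 Å (bond order 0.43) and Si5-C3 2.14 Å (bond order 0.43). On the mean the two forming and breaking bonds have come 50% of their way at the saddle point; the 152 steps of its class computed alike show a median of 51%, eight of ten between 49% and 54%: this step lies at the lower edge of that span, within a point of its end. Up to a reaction energy of +1.4 kcal/mol, their median, these steps make up the half with the lower reaction energies, with saddle points at a median of 50%; the other half at 52%: in this class the bonds have come less far at the saddle points of the steps with the lower reaction energies; this step is of the half with the higher reaction energies. From class to class: of the 87 classes computed alike, the third whose median reaction energies are the most downhill (-107.9 kcal/mol to -31.5 kcal/mol) has its classes' saddle points at a median of 27%, the middle third 39%, the third at the uphill end (-9.5 kcal/mol to +39.7 kcal/mol) 51%; this step's class, at +1.4 kcal/mol, is of the last third; for related steps textbooks know this direction, the more downhill the earlier the saddle point, as the Hammond postulate. Within 3 points of the median of this step's class: there lie eight of ten or more of its steps, and so much a next step of the class has to allow for; less far the lower that next step's reaction energy.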